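Take a look at the reactant, `C[C@:7]12[C@@H](C(=O)C(F)(F)F)C[C@H:9]([CH:6]=[N:3]1)[N:5]=[N:1]2`, and start with what sits on the atoms that will react. C7 carries a methyl group, and the ring carbon next to it carries a trifluoroacetyl group. C9 carries one hydrogen, and a methylene group stands next to it. What holds C7 and C9 together? Three bridges: N1 and N5, joined by a double bond; N3 and C6, also joined by a double bond; and the carbon with the trifluoroacetyl group plus the methylene.

Now turn to the products, `C[C:7]1=[N:3][CH:6]=[CH:9]C[C@@H]1C(=O)C(F)(F)F` and `[N:5]#[N:1]`. What has to happen to get from one drawing to the other? The bridge of N1 and N5 leaves as a nitrogen molecule. C7-N1 breaks, and N5-C9 breaks. N1-N5, drawn as a double bond, ends up as the triple bond of that molecule. You also need to look at the other bridge: C7-N3 rises to a double bond, C9-C6 rises to a double bond, and C6-N3 drops to a single bond. The organic product is a single six-membered ring holding one nitrogen atom. The drawing shows no change at the methyl group or the trifluoroacetyl group, and you can see that two bonds break while no new pair of atoms is joined.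

That leaves you with three questions. How high is the barrier? Where along the path does the transition state lie? And do C7-N1 and N5-C9 change together or one after the other?

You need two conventions for what comes next. The level is B3LYP-D3(BJ)/def2-SVP in the gas phase and the energies are given in electronic energy, unless something else is named; a barrier is counted from the minimum at the reactant end of the path. Bond orders are Wiberg bond orders in the IAO basis.

Now walk the path from the reactant end. Keep your eye on C7 and C9 and on the two nitrogen atoms bound to them. At 1% of the stretch of the path in which the bonds change the electronic energy at B3LYP-D3(BJ)/def2-SVP in the gas phase is 1.1 kcal/mol above the minimum at the reactant end of the path, with C7-N1 at 1.58 Å (bond order 0.86), N5-C9 at 1.57 Å (0.88).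

Next, go to the top of the climb. Where does it lie? The transition state comes at 27% of the stretch of the path in which the bonds change, and judged by how far the bond changes have come, the transition state is early. And how high is it? The calculation gives a 6.7 kcal/mol barrier in electronic energy above the minimum at the reactant end of the path at B3LYP-D3(BJ)/def2-SVP in the gas phase. Beside it stands a 10.3 kcal/mol barrier in electronic energy above the minimum at the reactant end of the path at ωB97M-V/def2-TZVP//B3LYP-D3(BJ)/def2-SVP in the gas phase.

Stay at the top for a moment and compare the two breaking bonds. How do they stand against each other there? N5-C9 and C7-N1 are about equally far along at the transition state. And over the whole way? Along the path N5-C9 and C7-N1 change together. Where does each one reach the midpoint of its change? C7-N1 reaches half of its change at 35% of the stretch of the path in which the bonds change, and N5-C9 reaches half of its change at 34% of that stretch. How many stages do you count? The path has a single stage.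

Finally, follow the same two bonds out to the product end of the stretch, where the ring and the nitrogen molecule are in sight. At 99% of the stretch of the path in which the bonds change the electronic energy at B3LYP-D3(BJ)/def2-SVP in the gas phase is 23.8 kcal/mol below the minimum at the reactant end of the path, with C7-N1 at 2.44 Å (bond order 0.05), N5-C9 at 2.55 Å (0.05).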